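How high is the barrier of this step, and how far does the number differ from one level of theory to another?

Let us start with the drawing, before any energy: `C/[CH:5]=[CH:2]/[CH2:9][CH2:6]/[CH:8]=[CH:1]/Oc1ccccc1>>C[C@H:5]([CH:2]=[CH2:9])[C@H:1](Oc1ccccc1)[CH:8]=[CH2:6]`. On the left, C5 carries a methyl group and is double-bonded to C2. C1 carries the phenoxy group through its oxygen and is double-bonded to C8. Between the two double bonds lies a chain of two methylene carbons: C9 sits on C2 and C6 sits on C8. On the right, C5 still carries its methyl group, C1 still carries the phenoxy group, and these two carbons are bonded to each other. Reading across, C5-C1 forms and C9-C6 breaks. C5-C2 drops to a single bond, and C8-C1 drops to a single bond. C2-C9 rises to a double bond, and C6-C8 rises to a double bond.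

As drawn, from left to right, this step is a Cope rearrangement.

The structures alone carry us this far, and the energies have to come from a calculation. The saddle point and the minima on both sides were optimised at B3LYP-D3(BJ)/def2-SVP. At the saddle point, the reacting atoms form a ring of six atoms, a chair. Every other level below is a single point on those geometries.

Your question now splits into three. How high does the saddle point stand above the reactant? What energy separates the reactant from the product? And how large is the shift in the barrier from one level to the next?

Unless something else is named, barriers are counted from the reactant at its lowest located minimum and given in electronic energy, in the gas phase, at B3LYP-D3(BJ)/def2-SVP. The calculation gives a barrier of 34.9 kcal/mol above the reactant at its lowest located minimum, in electronic energy at B3LYP-D3(BJ)/def2-SVP in the gas phase. For the two ends of the path, it has a reaction energy that comes to 3.7 kcal/mol between the reactant and the product, each at its lowest located minimum, in electronic energy at B3LYP-D3(BJ)/def2-SVP in the gas phase. Keep this pair of numbers as your reference.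

Now take the other levels one at a time, starting with PBE0-D3(BJ)/def2-TZVP. Its single point brings a barrier of 36.5 kcal/mol above the reactant at its lowest located minimum, in electronic energy at PBE0-D3(BJ)/def2-TZVP//B3LYP-D3(BJ)/def2-SVP in the gas phase. The two ends of the path show a reaction energy that comes to 4.5 kcal/mol between the reactant and the product, each at its lowest located minimum, in electronic energy at PBE0-D3(BJ)/def2-TZVP//B3LYP-D3(BJ)/def2-SVP in the gas phase. Set against the reference, in electronic energy in the gas phase, the change from B3LYP-D3(BJ)/def2-SVP to PBE0-D3(BJ)/def2-TZVP//B3LYP-D3(BJ)/def2-SVP raises the barrier, counted from the reactant at its lowest located minimum, by 1.6 kcal/mol.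

Then comes ωB97X-D/def2-SVP. Here the saddle point stands at a barrier of 41.2 kcal/mol above the reactant at its lowest located minimum, in electronic energy at ωB97X-D/def2-SVP//B3LYP-D3(BJ)/def2-SVP in the gas phase. Reactant and product are separated by a reaction energy that comes to 3.6 kcal/mol between the reactant and the product, each at its lowest located minimum, in electronic energy at ωB97X-D/def2-SVP//B3LYP-D3(BJ)/def2-SVP in the gas phase. Against the reference, in electronic energy in the gas phase, the change from B3LYP-D3(BJ)/def2-SVP to ωB97X-D/def2-SVP//B3LYP-D3(BJ)/def2-SVP raises the barrier, counted from the reactant at its lowest located minimum, by 6.3 kcal/mol.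

The third single point uses ωB97X-D/def2-TZVP. It places the saddle point at a barrier of 41.3 kcal/mol above the reactant at its lowest located minimum, in electronic energy at ωB97X-D/def2-TZVP//B3LYP-D3(BJ)/def2-SVP in the gas phase. For reactant and product, it has a reaction energy that comes to 3.6 kcal/mol between the reactant and the product, each at its lowest located minimum, in electronic energy at ωB97X-D/def2-TZVP//B3LYP-D3(BJ)/def2-SVP in the gas phase. Once more against the reference, in electronic energy in the gas phase, the change from B3LYP-D3(BJ)/def2-SVP to ωB97X-D/def2-TZVP//B3LYP-D3(BJ)/def2-SVP raises the barrier, counted from the reactant at its lowest located minimum, by 6.4 kcal/mol.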